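I begin with the drawing: `Cc1ccc([C:2]#[N+:8][N-:7]C)cc1.CS(=O)(=O)[C:9]#[N:3]>>Cc1ccc(-[c:2]2[n:8][n:7](C)[c:9](S(C)(=O)=O)[n:3]2)cc1`. I read the substituents atom by atom. C2 carries a benzene ring that bears a methyl group. N8 sits between C2 and N7 and carries no group of its own. N7 carries a methyl group. On the other molecule, C9 carries a methylsulfonyl group, and N3 is the bare end of the triple bond to C9.

I fix the names now. Partner A is `C[N-:7][N+:8]#[C:2]c1ccc(C)cc1`, which bears C2, N7 and N8, and partner B is `CS(=O)(=O)[C:9]#[N:3]`, which bears N3 and C9. The step drawn here, read from left to right, is a 1,3-dipolar cycloaddition of a nitrile imine to a cyano group.

The new connections are plain from the labels. C2-N3 forms, and N7-C9 forms in the same step. The product holds a five-membered ring. Now my questions. How long is each new bond at the saddle point? How far has each come? Which partner supplies electrons? How high is the climb, and where does the step end?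

I take the geometry now. The charges are IAO charges and the bond orders are of Wiberg's kind, in the IAO basis, at B3LYP-D3(BJ)/def2-SVP. The saddle point shows 2.54 Å for C2-N3 and 2.12 Å for N7-C9 at the transition state. The ring closes with C2-N3 at 1.37 Å at the product end of the path and N7-C9 at 1.35 Å.

Distances alone leave the progress open, so I turn to the bond orders. The new bonds carry a C2-N3 bond order of 0.13 at the transition state and an N7-C9 bond order of 0.26. As fractions of the whole change, C2-N3 stands at 9% of its change in bond order, and N7-C9 stands at 17% of its change in bond order. On average the two forming bonds stand at 13% of their change in bond order.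

What about the multiple bonds in the two partners? I note a C2-N8 bond order of 2.18 and an N3-C9 bond order of 2.64. Where does this put the saddle point between the two ends? The saddle point is early.

Now the electrons. I compare the two frontier orbital pairings. The gap from the HOMO of partner A to the LUMO of partner B at B3LYP-D3(BJ)/def2-SVP, 4.5 eV, is smaller than the gap from the HOMO of partner B to the LUMO of partner A at B3LYP-D3(BJ)/def2-SVP, 7.9 eV. Then I follow the charge itself. Partner A has given up 0.23 e of charge at the transition state, and partner B has taken up 0.23 e of charge at the transition state. I check this on the atoms that meet. On one side I have N7 with a charge of -0.31 e at the reactant end of the path and N7 with a charge of -0.23 e at the transition state. On the other I have N3 with a charge of -0.22 e at the reactant end of the path and N3 with a charge of -0.30 e at the transition state.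

That settles the structures, and I move to energies. What follows is free energy (harmonic, 1 atm) at ωB97M-V/def2-TZVP on geometries from B3LYP-D3(BJ)/def2-SVP in the gas phase, with each barrier counted from the complex of the two partners, wherever nothing else is named. How high is the climb? The calculation gives a 5.3 kcal/mol barrier above the complex of the two partners, in free energy (harmonic, 1 atm) at ωB97M-V/def2-TZVP//B3LYP-D3(BJ)/def2-SVP in the gas phase. And where does the step end? For the whole step I arrive at a reaction energy that comes to -84.7 kcal/mol between the minima at the two ends of the path, in free energy (harmonic, 1 atm) at ωB97M-V/def2-TZVP//B3LYP-D3(BJ)/def2-SVP in the gas phase.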